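On seeing `CC1COC1` and what is drawn on the other side, the forecaster thought of a loss of dihydrogen from a single carbon. The labelled reaction is `CC1C[O:6][CH2:7]1>>C[C@H]1C[O+:6]=[C-:7]1.[H][H]`. As drawn, C7 is a ring carbon bonded to the ring oxygen O6, and it carries both H7a and H7b. C7-H7a breaks, C7-H7b breaks, and H7a-H7b forms, so the product carbon is left with only two neighbours in a ring of four atoms.

The forecaster reasoned that two strong bonds to hydrogen are given up for one new bond, so that the product side should lie very high. It reasoned that a lone pair on O6 would feed the empty orbital on C7 and steady the two-valent carbon, and that the small ring would take back part of this help. For the back reaction the forecaster expected a real barrier, since the oxygen's donation should make the carbon less hungry for dihydrogen. The forward barrier was guessed as the expected energy of reaction with that reverse barrier on top. The forecaster concluded that so costly a step should have a late transition state, with dihydrogen nearly made and only weakly attached to C7. The forecaster pictured a lopsided geometry, in which one hydrogen would stay close to carbon and the other would sit further out, bonded mainly to its partner. The forecaster judged that the labels did not tell which of the two H7a would be, so it guessed a middling stretch for C7-H7a. For H7a-H7b it expected a distance only slightly above that of dihydrogen itself.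

The saddle point and the energies at ωB97X-D3/def2-TZVP are those of the data set of Grambow, Pattanaik and Green: electronic energies in the gas phase, each side as the set optimised it, the molecules of a side together as one complex. The set checked that the motion of the imaginary mode fits the bonds that change and reports no path followed down from the saddle point. Bond orders (Wiberg, IAO basis) and IAO charges are ours, at B3LYP-D3(BJ)/def2-SVP on the set's geometries, as is any energy named at that level.

The geometry comes ahead of the energies. The reactant has C7-H7a at 1.09 Å in the reactant and C7-H7b at 1.10 Å. At the saddle point the reacting atoms form a ring of three atoms, C7, H7a and H7b. The optimised structure there has H7a-H7b at 0.92 Å at the transition state, to be set beside H7a-H7b at 0.75 Å in the products' complex. On the new bond between the hydrogens, the blind forecast of 0.90 Å for H7a-H7b at the transition state is 0.02 Å shorter than the calculated value and counts as a hit. The two bonds from carbon to hydrogen differ: C7-H7b at the transition state, 1.27 Å, is shorter than C7-H7a, 1.74 Å. For the hydrogen that sits out from carbon, the blind forecast of 1.45 Å for C7-H7a at the transition state is 0.29 Å shorter than the calculated value.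

Now the energies. The calculation gives a 74.4 kcal/mol reaction energy. In the other direction there is a reverse barrier above the products' complex that comes to 17.6 kcal/mol. For the forward step the computed result is a barrier of 92.0 kcal/mol above the reactant. The blind forecast of 97.0 kcal/mol for the barrier lies 5.0 kcal/mol over the calculated value.

What remains is how far the bonds have changed at the saddle point. The bond orders show H7a-H7b with a bond order of 0.39 at the transition state, C7-H7a with a bond order of 0.50 and C7-H7b with a bond order of 0.55. The ring bond next to them appears as O6-C7 with a bond order of 1.20. As shares of the whole change, C7-H7a stands at 48% of its change in bond order, and C7-H7b stands at 42% of its change in bond order. The three forming and breaking bonds have made 43% of their change in bond order on average. As to the look of the saddle point, the blind forecast that the transition state would be late does not hold: the saddle point is central.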